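`[H]/[N:4]=[C:5]([O-:1])\[CH:7]=[NH+:8]/[CH2:2]C`

C2-O1 has to be made and C2-N8 broken in `[H]/[N:4]=[C:5]([O-:1])\[CH:7]=[NH+:8]/[CH2:2]C>>[H]/[N:4]=[C:5]([O:1][CH2:2]C)\[CH:7]=[N:8]\[H]`: what barrier does this step have in two kinds of calculation, and what does that say for a next step of its class? The steps classed with this one are steps that start from one molecule, taken from a public data set and computed anew; they share one pattern of bonds with it: a carbon-oxygen bond forms and a carbon-nitrogen bond breaks. Membership goes by the changing bonds and by which of them share an atom, not by what else the molecule bears; the largest member has 10 non-hydrogen atoms.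

The reactant is one open-chain molecule with no net charge, and it carries two formal charges. O1 bears the negative charge and stands on C5, which also has a double bond to N4; that nitrogen bears one hydrogen. C5 is joined by a single bond to C7, a carbon with one hydrogen, and C7 has a double bond to N8. N8 bears the positive charge, one hydrogen and the ethyl group, whose methylene end is C2. O1 and N8 are linked through C5 and C7, along a chain of four atoms. C2 is the carbon that changes partner: C2-N8 breaks and C2-O1 forms in the same step, so the ethyl group passes from N8 to O1. In the product, the new C2-O1 bond makes O1 the oxygen of an ethoxy group on C5, and N8 now bears one hydrogen and no charge.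

On geometries from B3LYP-D3(BJ)/def2-SVP throughout: electronic energies in the gas phase, with barriers from the minimum at the reactant end of the path. This step's barrier is 45.0 kcal/mol at B3LYP-D3(BJ)/def2-SVP and 44.9 kcal/mol at ωB97M-V/def2-TZVP: it moves by -0.1 kcal/mol. Its class, 145 steps computed alike, has a median of +0.6 kcal/mol for that change, with eight of ten from -2.4 kcal/mol to +2.8 kcal/mol: this step lies inside that span. The class's median move, +0.6 kcal/mol, is smaller than the allowance, so it is the allowance that counts; the barrier at ωB97M-V/def2-TZVP of a next step computed alike is estimated by its barrier at B3LYP-D3(BJ)/def2-SVP with the class's median added, give or take 3.0 kcal/mol: the sum lay that near in eight of ten or more of the steps counted. Left as it stands, this step's 45.0 kcal/mol at B3LYP-D3(BJ)/def2-SVP lies 0.1 kcal/mol from its barrier at ωB97M-V/def2-TZVP; once the median is added the distance is 0.7 kcal/mol (the sum: 45.6 kcal/mol): within the allowance; on this step the median added makes the miss larger, not smaller. This step belongs to the 145 steps counted.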